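A: The forecaster could see the structures, the bonds that change, the level and the medium, and it could see no number of the calculation. The step as drawn: `C/[N:4]=[C:6](C)/[CH:8]=[C:9](/C(=O)C(F)(F)F)[CH3:2]>>C[NH:4]/[C:6](C)=[CH:8]\[C:9](C(=O)C(F)(F)F)=[CH2:2]`.

B: Walk me along the chain. What is joined to what?

A: C2 is a methyl carbon on C9. C9 carries the trifluoroacetyl group and is doubly bonded to C8. C8 is singly bonded to C6, which bears a methyl group and is doubly bonded to N4. N4 bears a methyl group of its own.

B: And what has to change?

A: H2 leaves C2 and arrives at N4. The new bond is H2-N4, and H2-C2 breaks. Along the chain, C2-C9 rises to a double bond, C9-C8 drops to a single bond, C8-C6 rises to a double bond and C6-N4 drops to a single bond.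

A: The step drawn here, read from left to right, is a [1,5] sigmatropic shift of hydrogen from a methyl group, cis to the imine carbon and facing the lone pair of nitrogen, to the nitrogen of a 1-azadiene, giving a dienamine.

B: What did the forecaster make of that from the drawing alone?

A: The forecaster pictured a concerted cyclic shift of H2 along the conjugated chain. It argued that the trifluoroacetyl group on C9 would make the methyl hydrogens more acidic. It reasoned that a ring built from planar atoms would still hold the barrier up, and that the trifluoroacetyl group should bring it below that of a plain hydrocarbon shift.

B: And the hydrogen in flight?

A: The forecaster expected H2 roughly midway between C2 and N4. It reasoned that a nitrogen-hydrogen bond should be naturally shorter than a carbon-hydrogen bond and that H2-N4 should stay the shorter of the two at such a point. The forecaster concluded that the transition state would be central. It guessed a figure for the barrier and a figure for each of H2-N4 and H2-C2.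

B: Then the height. What comes out?

A: The level is ωB97X-D/def2-SVP//B3LYP-D3(BJ)/def2-SVP in the gas phase, the energies are given in electronic energy and a barrier is counted from the reactant at its lowest located minimum, unless something else is named. On the geometries optimised at B3LYP-D3(BJ)/def2-SVP, the saddle point's and those of the minima on both sides, the barrier in electronic energy above the reactant at its lowest located minimum in the gas phase comes to 23.8 kcal/mol at B3LYP-D3(BJ)/def2-SVP, 25.6 kcal/mol at B3LYP-D3(BJ)/def2-TZVP, 29.4 kcal/mol at M06-2X/6-31G(d), 28.3 kcal/mol at ωB97M-V/def2-TZVP and 25.4 kcal/mol at ωB97X-D/def2-SVP. The blind forecast of 30.0 kcal/mol for the barrier in electronic energy above the reactant at its lowest located minimum at ωB97X-D/def2-SVP//B3LYP-D3(BJ)/def2-SVP in the gas phase lies 4.6 kcal/mol over the calculated value.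

B: Does a continuum around the molecule move that barrier?

A: Two of the models tried say how far. Going from the gas phase to the SMD (solvation model based on density) continuum model of acetonitrile at B3LYP-D3(BJ)/def2-SVP, in electronic energy, moves the barrier, counted from the reactant at its lowest located minimum, by 0.1 kcal/mol: the two values count as about the same. Going from the gas phase to the SMD (solvation model based on density) continuum model of toluene at B3LYP-D3(BJ)/def2-SVP, in electronic energy, moves the barrier, counted from the reactant at its lowest located minimum, by 0.1 kcal/mol: the two values count as about the same.

B: And where does the product stand?

A: The step comes with a 1.7 kcal/mol reaction energy at ωB97X-D/def2-SVP//B3LYP-D3(BJ)/def2-SVP in the gas phase, in electronic energy, between the reactant and the product, each at its lowest located minimum.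

B: Now the two bonds to hydrogen. Where does the path put H2-N4?

A: The path has H2-N4 at 1.02 Å at the product end of the path and H2-N4 at 1.32 Å at the transition state. The forecast of 1.32 Å for H2-N4 is exactly the calculated value and counts as a hit.

B: And H2-C2?

A: The same path has H2-C2 at 1.10 Å at the reactant end of the path and H2-C2 at 1.38 Å at the transition state. The forecast of 1.36 Å for H2-C2 is 0.02 Å shorter than the calculated value and counts as a hit.

B: What does the motion across the saddle look like?

A: The saddle point has a single imaginary frequency of 1779i cm-1. H2-N4 makes up 53% of the stretching of the two forming and breaking bonds in the imaginary mode, and H2-C2 makes up 47% of the stretching of the two forming and breaking bonds in the imaginary mode.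

B: How far have the bonds come, then?

A: Bond orders are Wiberg bond orders in the IAO basis and charges are IAO charges, at B3LYP-D3(BJ)/def2-SVP. The two bonds to hydrogen stand with H2-N4 with a bond order of 0.44 at the transition state and H2-C2 with a bond order of 0.45. The chain carries C2-C9 with a bond order of 1.29 and C8-C6 with a bond order of 1.29. Beside them stand C9-C8 with a bond order of 1.44 and C6-N4 with a bond order of 1.52. H2-N4 has covered 50% of the way to its product bond order, and H2-C2 has covered 53% of the way to its product bond order. On average the two forming and breaking bonds stand at 51% of their change in bond order. The blind forecast that the transition state would be central holds: this is a central transition state.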